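`COC(O)N[CH2:1][CH2:4][NH2:5]`

Bonds to make and break, plus one that changes its order: C1-H4, C4-H4, C1-C4 and C4-N5, in `COC(O)N[CH2:1][CH2:4][NH2:5]>>[NH2+:5]=[CH-:4].COC(O)N[CH3:1]`. The steps classed with this one are steps that start from one molecule, taken from two public data sets and computed anew; they share one pattern of bonds with it: a carbon-hydrogen bond forms, a carbon-carbon bond breaks, a carbon-hydrogen bond breaks and a carbon-nitrogen single bond becomes a double bond. In the steps of one class the same bonds change and the same ones share an atom; the members have at most 10 non-hydrogen atoms.

The reactant is a single neutral open-chain molecule. At one end of the chain a carbon carries a methoxy group, a hydroxyl group, one hydrogen and a nitrogen. That nitrogen carries one hydrogen and is bonded to C1. C1 is a methylene carbon bonded to C4. C4 is a methylene carbon as well, with N5 on it, and H4 is one of its two hydrogens. N5 is a primary amine nitrogen at the far end of the chain, with two hydrogens of its own.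

In this step C1-C4 breaks, and the chain comes apart into two molecules between its two methylene carbons. C4-H4 breaks and C1-H4 forms. C4-N5 rises to a double bond. At the saddle point C1, C4 and H4 form a ring of three atoms, with N5 outside it.

In one product C1 is now a methyl carbon, with the former H4 as its third hydrogen. The other product has just two non-hydrogen atoms: C4 bears one hydrogen and a formal negative charge, and N5 bears two hydrogens and a formal positive charge.

The two barriers told here count from the minimum at the reactant end of the path; in this class one molecule passes through the saddle point; all at B3LYP-D3(BJ)/def2-SVP, geometries and harmonic frequencies too, as an ideal gas at 298.15 K and 1 atm. A Gibbs free energy of activation adds to the electronic barrier the changes in zero-point energy, thermal enthalpy and, times minus the temperature, entropy. In electronic energy the barrier is 73.9 kcal/mol, in free energy 67.9 kcal/mol: this step's correction comes to -6.0 kcal/mol. The entropy term alone comes to -1.4 kcal/mol: a single molecule keeps its translation and nearly all its rotation on the way to the saddle point. 89 steps counted for the class: a median correction of -5.5 kcal/mol, four in five between -6.4 kcal/mol and -4.3 kcal/mol; this step's correction lies inside that range. To estimate a further step of this class, take 5.5 kcal/mol off its electronic barrier and expect to be within 1.2 kcal/mol, as for at least four in five counted steps. Checked on this step itself: 68.4 kcal/mol from the rule, 67.9 kcal/mol from the calculation, a distance of 0.5 kcal/mol, inside the margin. B3LYP-D3(BJ)/def2-SVP puts this step's electronic barrier too low: on the same geometries ωB97M-V/def2-TZVP gives 81.6 kcal/mol.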